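Which bonds have to be made and broken, atom by atom, in `c1cc([C:8](CCC/[CH:7]=[CH:4]/[CH:9]=[CH2:5])=[CH2:1])co1>>c1cc([C@@:8]23CCC[C@H:7]2[CH:4]=[CH:9][CH2:5][CH2:1]3)co1`? The step drawn here, read from left to right, is an intramolecular Diels-Alder reaction.

Which bonds are new? Two bonds are needed that the reactant does not have. C5-C1 forms between two methylene ends, and C7-C8 forms between two carbons of the chain that are linked already through a tether. Both new bonds are single bonds between carbon atoms.

Which bonds are given up? None of the bonds between the labelled atoms is lost outright, and no hydrogen moves from one carbon to another. Three double bonds change instead. C1-C8 drops to a single bond, C4-C7 drops to a single bond, and C5-C9 drops to a single bond. C9-C4, drawn single in the reactant, rises to a double bond.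

How are the reacting atoms arranged in the starting molecule? The reactant `[CH2:5]=[CH:9]/[CH:4]=[CH:7]/CCC[C:8](=[CH2:1])c1ccoc1` carries both reacting units in one open chain. The diene runs C7, C4, C9, C5, with double bonds at C4-C7 and C5-C9. The second unit is the double bond C1-C8. Three methylene groups link C8 to C7.

What sits on these atoms? C1 and C5 are bare methylene ends, each with two hydrogens and no further group. C4 and C9 each bear one hydrogen. C7 bears one hydrogen and the tether. C8 bears no hydrogen: its groups are the tether and a furan ring, attached by the ring carbon that lies one atom removed from the ring oxygen. The furan ring has no labelled atom, and none of its bonds is among those that change.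

What does the product look like? The product `[CH:9]1=[CH:4][C@@H:7]2CCC[C@@:8]2(c2ccoc2)[CH2:1][CH2:5]1` has two carbocycles. C8, C7, C4, C9, C5 and C1 make up a six-membered ring, whose one double bond lies between C4 and C9. C7, C8 and the three methylene carbons of the tether make up a five-membered ring. The two rings share the bond C7-C8. C8 now has four carbon neighbours, one of them in the furan ring, and C7 keeps its one hydrogen.

How far have C5-C1 and C7-C8 come at the saddle point between these two structures, and where does this step stand among its like?

A bond's progress is the share made of its change in Wiberg bond order from end to end of the path; the energies, electronic, in the gas phase, at B3LYP-D3(BJ)/def2-SVP, count from the minimum at the reactant end of the path. 21.1 kcal/mol up to the saddle point, -27.8 kcal/mol from end to end of the path. The saddle point in numbers: C5-C1 2.18 Å (bond order 0.42) and C7-C8 2.33 Å (bond order 0.27). On the mean the two forming bonds have come 35% of their way at the saddle point; the 166 steps of its class computed alike show a median of 35%, eight of ten between 33% and 38%: this step lies inside that span. Of these steps the half with a reaction energy of -36.3 kcal/mol or under has its saddle points at a median of 34%, the other half at 37%: in this class the bonds have come less far at the saddle points of the more downhill steps; this step is of the less downhill half. Three classes, computed alike and ordered by their median reaction energies, each with that median and, behind it, the median of how far the bonds have come at its saddle points: this step's own class, 166 steps: -36.3 kcal/mol, 35%; 66 steps of the kind a transfer of two hydrogens from formic acid to a carbonyl group, drawn as one step: -17.7 kcal/mol, 42%; 333 steps of the kind a cheletropic loss of carbon monoxide from a cyclic ketone to a diene: +28.4 kcal/mol, 58%.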